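`C/[N:3]=[C:6](\c1ccccc1F)[O:9][c:8]1ccccc1`

Look first at what sits on the reacting atoms. N3 carries a methyl group and is joined by a double bond to C6. C6 carries a fluorophenyl ring and O9, and O9 carries a plain phenyl ring through its carbon C8. Here is the whole step, as drawn: `C/[N:3]=[C:6](\c1ccccc1F)[O:9][c:8]1ccccc1>>C[N:3]([C:6](c1ccccc1F)=[O:9])[c:8]1ccccc1`.

What has to change? Compare the two sides and you can read it off. The phenyl ring leaves O9 and ends up on N3. C8-N3 is a new bond, and C8-O9 breaks. O9-C6 rises to a double bond, and C6-N3 drops to a single bond. The step drawn here, read from left to right, is a Chapman rearrangement.

Where does a number for this step come from? The saddle point and the minima on both sides were optimised at B3LYP-D3(BJ)/def2-SVP in gas phase, and every other level you meet here is a single point on those structures. So you have three questions to keep in mind. How high is the barrier at the level of the geometry? What does each other level give for this saddle point? And how far apart are the numbers? Throughout, the level is B3LYP-D3(BJ)/def2-SVP in the gas phase and the energies are given in electronic energy, unless something else is named; a barrier is counted from the reactant at its lowest located minimum.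

Start with the level that found the structures. The saddle point gives you a barrier of 40.2 kcal/mol in electronic energy above the reactant at its lowest located minimum at B3LYP-D3(BJ)/def2-SVP in the gas phase. Now take the single point with the second basis set. From it you get a barrier of 40.5 kcal/mol in electronic energy above the reactant at its lowest located minimum at B3LYP-D3(BJ)/def2-TZVP//B3LYP-D3(BJ)/def2-SVP in the gas phase. And the last level, with its own functional and basis set? Its single point gives a barrier of 44.1 kcal/mol in electronic energy above the reactant at its lowest located minimum at M06-2X/6-31G(d)//B3LYP-D3(BJ)/def2-SVP in the gas phase.

What about the two ends of the path, reactant and product? Here the calculation finds a reaction energy in electronic energy between the separate, relaxed molecules of the two sides at B3LYP-D3(BJ)/def2-SVP in the gas phase that comes to -22.0 kcal/mol. In the same order of levels, the next entry is a reaction energy in electronic energy between the separate, relaxed molecules of the two sides at B3LYP-D3(BJ)/def2-TZVP//B3LYP-D3(BJ)/def2-SVP in the gas phase that comes to -20.5 kcal/mol. The last entry is a reaction energy in electronic energy between the separate, relaxed molecules of the two sides at M06-2X/6-31G(d)//B3LYP-D3(BJ)/def2-SVP in the gas phase that comes to -18.5 kcal/mol.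

Now you can set each barrier beside the one from the geometry's own level. Take the basis set change to begin with: going from B3LYP-D3(BJ)/def2-SVP to B3LYP-D3(BJ)/def2-TZVP//B3LYP-D3(BJ)/def2-SVP, in electronic energy in the gas phase, moves the barrier, counted from the reactant at its lowest located minimum, by 0.3 kcal/mol, which counts as about the same. Then take the remaining level, and you see that going from B3LYP-D3(BJ)/def2-SVP to M06-2X/6-31G(d)//B3LYP-D3(BJ)/def2-SVP, in electronic energy in the gas phase, raises the barrier, counted from the reactant at its lowest located minimum, by 3.9 kcal/mol.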